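`C[n:3]1[n:1][n:2][c:9](-c2ccc(C3OCCO3)cc2)[n:7]1`

Look at the substituents as drawn, and you find a methyl group on N3 and an aryl group on C9 in `C[n:3]1[n:1][n:2][c:9](-c2ccc(C3OCCO3)cc2)[n:7]1>>C[N-:3][N+:7]#[C:9]c1ccc(C2OCCO2)cc1.[N:1]#[N:2]`. As drawn, from left to right, this step is a loss of dinitrogen from a 2,5-disubstituted tetrazole to a nitrile imine.

Now read the reactant with me. What is it? It is a five-membered ring of four nitrogens and one carbon, and the ring atoms run N3, N1, N2, C9, N7 and back to N3. The methyl group on N3 is the one substituent on a ring nitrogen; N1, N2 and N7 carry none. The aryl group on C9 is a benzene ring, and at the para position it bears a second five-membered ring, a cyclic acetal with two oxygens and two methylene groups. Do you see a label anywhere on that acetal? You do not: none of its atoms is among the reacting atoms.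

Which bonds change? Two ring bonds break: C9-N2 and N3-N1. Look at what that does to the ring: it opens in two places and splits into two fragments. One fragment holds N1 and N2, and N1-N2 rises to the triple bond of dinitrogen. The other fragment holds N3, N7 and C9 as a chain, and in it C9-N7 rises to a triple bond. What does each atom of that chain bear now? C9 carries its aryl group, N7 a formal positive charge, and N3 its methyl group and a formal negative charge.

Counted from the reactant at its lowest located minimum: electronic energies, gas phase, geometries from B3LYP-D3(BJ)/def2-SVP throughout. The barrier of this step: 44.0 kcal/mol at B3LYP-D3(BJ)/def2-SVP; 40.3 kcal/mol at B3LYP-D3(BJ)/def2-TZVP; the move, -3.7 kcal/mol. Of its class 125 steps are computed alike: for them that move has a median of -3.5 kcal/mol, and eight of ten lie between -3.8 kcal/mol and -3.2 kcal/mol: this step lies inside that span. A next step of this class computed alike: its barrier at B3LYP-D3(BJ)/def2-SVP plus the class's median, give or take 0.3 kcal/mol, is what to expect at B3LYP-D3(BJ)/def2-TZVP: it held in eight of ten or more of these steps. On this step itself 44.0 kcal/mol with the median added gives 40.5 kcal/mol, 0.2 kcal/mol from the 40.3 kcal/mol at B3LYP-D3(BJ)/def2-TZVP: within that allowance.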